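In `c1ccc([N+:7](=[CH2:9])[O-:5])cc1.C[C:1]#[C:6]C=O>>C[C:1]1=[C:6](C=O)[O:5][N:7](c2ccccc2)[CH2:9]1`, two bonds have to be made, C9-C1 and O5-C6, each joining an end of one reactant to an end of the other, and no bond is severed outright. One reactant is a nitrone with a phenyl ring on N7: this nitrogen carries the formal positive charge, O5 on it carries the formal negative charge, and C9 is an unsubstituted methylene end doubly bonded to it. The other reactant is an alkyne with an aldehyde group, whose triple bond joins C1, which bears a methyl group, to C6, which bears a formyl group. The methylene carbon attaches to the methyl-bearing alkyne carbon and the oxygen to the formyl-bearing one. In the same step, C9-N7 drops to a single bond and C1-C6 goes from a triple to a double bond. Five atoms, O5, N7, C9, C1 and C6, now make up a new ring that carries no formal charge.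

We have computed 57 reactions of this reaction's class ourselves and counted them into a card (the numbers of one class's reactions, counted together); as drawn, each of them is a 1,3-dipolar cycloaddition of a nitrone to an alkyne; these reactions all pair a nitrone with a disubstituted alkyne. Energies are electronic energies at ωB97M-V/def2-TZVP//B3LYP-D3(BJ)/def2-SVP in the gas phase; a barrier counts from the separated molecules. Eight of ten barriers of the card lie between 6.5 kcal/mol and 14.5 kcal/mol; the median is 12.0 kcal/mol. The card checks itself: one member is left out and estimated by the median of the rest, and so each in turn; the mean miss is 2.3 kcal/mol, and for 61% of the members the estimate comes within two kcal/mol. The other members' median gives this reaction 12.0 kcal/mol. Calculated, this reaction's barrier is 8.1 kcal/mol. Among the card's barriers this one lies inside the span that holds eight of ten. The estimate is 3.9 kcal/mol too high; this miss is larger than the card's mean error, 2.3 kcal/mol. At the saddle point, eight of ten of the card's reactions show C9-C1 at 2.07 Å to 2.28 Å; estimate 2.20 Å, calculation 2.04 Å; eight of ten of the card's reactions show O5-C6 at 2.02 Å to 2.32 Å; estimate 2.12 Å, calculation 2.36 Å.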